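Here is the step as drawn: `Oc1ccc([c:8]c1[C@H](CC)CC[C@@H]1C(C)(O1)C)OC[CH:1]=[CH2:4]>>[CH2:4][C@H:1]1COc2ccc(c([c:8]21)[C@H](CC)CC[C@H]1OC1(C)C)O`. C8 is the ring carbon that carries the open valence. One of its ring neighbours bears the allyl ether oxygen, and the other bears the side chain with the epoxide at the end of the chain. The phenol hydroxyl group sits on the next ring carbon beyond that side chain. In the allyl group, C1 is the inner alkene carbon, joined to the methylene group next to the ether oxygen, and C4 is the terminal methylene carbon. In kind, the step is an attack of an aryl radical on an allyl group that makes a five-membered ring.

What has to change between the two drawings? C1-C8 forms. C4-C1 falls to a single bond, and C4 carries the open valence in the product. No bond is drawn as breaking, and the epoxide and the phenol hydroxyl group look the same on both sides.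

How close are C1 and C8 at the saddle, and what does the allyl double bond look like there? The calculation yields C1-C8 at 2.25 Å at the transition state and C4-C1 measuring 1.35 Å in the transition state. For comparison, the reactant has C4-C1 of length 1.32 Å at the reactant end. The optimised product has a C1-C8 length of 1.55 Å at the path's product end and C4-C1 measuring 1.48 Å at the product end.

Now, how high is the climb, and where does the step come out? One note before any energy: counting starts at the starting minimum, with gas-phase electronic energy. A neural network potential named OrbMol v2 supplied both energies and geometries. For this ring closure the computation finds a barrier that comes to 4.1 kcal/mol. The energy balance of the step is a reaction energy that comes to -25.1 kcal/mol from start to end of the path. The path began from a single initial conformer. The potential was trained to match ωB97M-V in def2-TZVPD.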